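The question: which bonds change in this step, and between which atoms? In `[N-:9]=[N+:3]=[O:2].C[C:7]#[C:6]c1cccc(F)c1>>C[c:7]1[o:2][n:3][n:9][c:6]1-c1cccc(F)c1`, a methyl group sits on the alkyne carbon C7 and a fluorophenyl group, its fluorine meta to the point of attachment, sits on the alkyne carbon C6. The step drawn here, read from left to right, is a 1,3-dipolar cycloaddition of nitrous oxide to an alkyne. Nitrous oxide `[N-:9]=[N+:3]=[O:2]` is drawn as a chain of three atoms: N9 at one end with a formal negative charge, N3 in the middle with a formal positive charge, and O2 at the other end with no formal charge. The alkyne `C[C:7]#[C:6]c1cccc(F)c1` holds the triple bond C7-C6, and neither of its two carbons bears a hydrogen. Two bonds form: O2-C7 joins the oxygen end to the methyl-bearing carbon, and N9-C6 joins the nitrogen end to the fluorophenyl-bearing carbon. The product `C[c:7]1[o:2][n:3][n:9][c:6]1-c1cccc(F)c1` is drawn with a ring running through C7, O2, N3, N9 and C6, and it carries no formal charges. C7-C6, drawn triple in the alkyne, is a ring bond in the product, as are O2-N3 and N3-N9, each drawn double in nitrous oxide. The level is B3LYP-D3(BJ)/def2-SVP throughout, and the kind of energy is electronic; barriers are heights above the separated molecules; nothing was optimised in a solvent model: the gas-phase geometries are kept, and the energy in such a model is computed on them as they are. From the gas phase to a conductor-like polarizable continuum model of toluene this step's barrier goes from 24.8 kcal/mol to 25.8 kcal/mol: the change of medium shifts the barrier by +1.0 kcal/mol. With 99 steps of this class counted, the median shift of the barrier is +1.0 kcal/mol; eight of ten lie between +0.8 kcal/mol and +1.3 kcal/mol; this step is one of the counted; it lies within that span. If a further step of this class is in question, the barrier in the gas phase plus 1.0 kcal/mol serves as the estimate of the one in the conductor-like model of toluene, plus or minus 0.3 kcal/mol, the farthest that the span runs from its median; the margin speaks of the shift alone and leaves open whether the continuum model is right. For the step at hand, 24.8 kcal/mol plus 1.0 kcal/mol gives 25.8 kcal/mol, the very value computed in the conductor-like model of toluene, to the tenth; with nothing added the gap would be 1.0 kcal/mol.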